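Problem. A cyclic carbonate gives up carbon dioxide in the step `C=C1C[O:2][C:5](=O)[O:9][C:3]1=C>>C=C1C[O:2][C:3]1=C.O=[C:5]=[O:9]`. How high is the barrier above the reactant, and which of C3-O9 and C3-O2 is further along at the transition state? The convention for the answer is this.

The RGD1 data set gives the saddle point and the energies: electronic energies at B3LYP-D3/TZVP in the gas phase, each side as the set optimised it, each molecule on its own. Ours, on the set's geometries, are the bond orders (Wiberg, IAO basis) and the IAO charges, at B3LYP-D3(BJ)/def2-SVP. The set assigned the saddle point to this reaction with a trained classifier, and it reports no path followed from it at a DFT level.

Solution. What has to be known to begin with is which bonds change. In the reactant `C=C1C[O:2][C:5](=O)[O:9][C:3]1=C` a six-membered ring holds O2, C5, O9 and C3. In the products `C=C1C[O:2][C:3]1=C` and `O=[C:5]=[O:9]` the ring has four members and carbon dioxide stands apart. So C3-O2 forms, while C3-O9 breaks and C5-O2 breaks. At the transition state the reacting atoms form a ring of four atoms.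

What would one expect from the structures alone? The forecaster reasoned that O2 could not displace O9 from the rear at a vinylic carbon, so the attack should be geometrically awkward and electronically unfavourable. It reasoned that the small product ring would take away much of what carbon dioxide brings, and a tall barrier was expected. The forecaster thought the neighbouring diene unit could stabilise C3 and should keep the barrier from going much beyond its estimate. The forecaster pictured the carbonate bending open, so C5-O2 should be strongly stretched. It reasoned that the tight ring should keep O2 near C3, with a contact partly made.

How high is the climb? The saddle point lies at a barrier of 68.9 kcal/mol above the reactant. On this height: the blind forecast of 80.0 kcal/mol for the barrier lies 11.1 kcal/mol over the calculated value. What of the two sides? The calculation finds a reaction energy that comes to 6.2 kcal/mol. The way back has a reverse barrier above the separate products that comes to 62.7 kcal/mol.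

Where do the atoms stand? The optimised saddle point has 1.85 Å for C3-O2 and 2.02 Å for C3-O9 and 1.60 Å for C5-O2 at the transition state. The forecast of 1.95 Å for C3-O2 is 0.10 Å longer than the calculated value and counts as a hit. For the bond to the carbonyl carbon, the forecast of 1.90 Å for C5-O2 is 0.30 Å longer than the calculated value.

How far has each bond at C3 changed? In shares of bond order, C3-O9 stands at 68% of its change in bond order, and C3-O2 stands at 45% of its change in bond order.

The answer: a barrier of 68.9 kcal/mol above the reactant at B3LYP-D3/TZVP; C3-O9 further along than C3-O2 at the transition state.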